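Take the step as drawn, `COC(=O)[C:4]#[N+:6][N-:9]C.COC[C:3]#[N:2]>>COC[c:3]1[n:9](C)[n:6][c:4](C(=O)OC)[n:2]1`, and start with what sits on the reacting atoms.

The step drawn here, read from left to right, is a 1,3-dipolar cycloaddition of a nitrile imine to a nitrile.

What does the nitrile imine carry? At one end stands C4, which bears a methyl ester group through its carbonyl carbon and is joined to N6 by a triple bond. N6 carries a formal positive charge and is bonded to N9. N9, at the other end, carries a formal negative charge and a methyl group. And the nitrile? Its C3 bears a methoxymethyl group, and its triple bond runs from C3 to the terminal atom N2. Which bonds have to change? Two new bonds form: C4-N2 joins the carbon end of the nitrile imine to the nitrile nitrogen, and N9-C3 joins its nitrogen end to the nitrile carbon. The triple bonds C4-N6 and N2-C3 become ring bonds. What is new in the product is a five-membered ring of C3, N9, N6, C4 and N2, in which C4 bears the ester group, C3 the methoxymethyl group and N9 the methyl group, with the formal charges gone.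

B3LYP-D3(BJ)/def2-SVP for energies, geometries and harmonic frequencies alike, ideal gases at 298.15 K and 1 atm each; in this class two molecules meet at the saddle point, and barriers count from the separated molecules. A Gibbs free energy of activation adds to the electronic barrier the changes in zero-point energy, thermal enthalpy and, times minus the temperature, entropy. In free energy the barrier of this step reads 15.9 kcal/mol, in electronic energy 3.2 kcal/mol: they differ by the correction, +12.7 kcal/mol. Taken alone the entropy term amounts to +12.4 kcal/mol; joining two freely moving molecules into one unit at the saddle point trades translation and rotation for vibration. Counted over 39 of the class's steps, the correction has a median of +13.2 kcal/mol; the middle four fifths reach from +12.2 kcal/mol to +14.0 kcal/mol; the step told here lies inside that range. Adding 13.2 kcal/mol to the electronic barrier of each of these steps gave the one in free energy to within 1.0 kcal/mol in at least four cases in five: the margin to keep. This step's own sum, 16.4 kcal/mol, misses the computed 15.9 kcal/mol by 0.5 kcal/mol: inside the margin.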